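Let me start with what hangs on the reacting atoms. `CC[C:2]#[N+:5][S-:8].CN(c1ccccc1)[C:6]#[N:7]>>CC[c:2]1[n:5][s:8][c:6](N(C)c2ccccc2)[n:7]1` I take the left partner, `CC[C:2]#[N+:5][S-:8]`. An ethyl group sits on C2. C2 is triple-bonded to N5. N5 carries the formal plus charge and is bonded to S8, and S8 carries the formal minus charge. Now the right partner, `CN([C:6]#[N:7])c1ccccc1`. C6 is triple-bonded to N7. C6 also carries a nitrogen, and that nitrogen bears a methyl group and a phenyl ring. N7 has nothing else on it. C2 and S8 are the two ends of the three-atom chain. C6 and N7 are the two atoms of the cyano group.

The step drawn here, read from left to right, is a 1,3-dipolar cycloaddition of a nitrile sulfide to a cyano group.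

So I pair the ends. C2-N7 forms. S8-C6 forms. Those are the two new bonds I have to follow. The drawn product is `CC[c:2]1[n:5][s:8][c:6](N(C)c2ccccc2)[n:7]1`. I count a five-membered ring in it. The ethyl group stays on C2. The nitrogen with its methyl group and phenyl ring stays on C6. C2-N5 is drawn as a triple bond on the left and as a ring bond on the right. N7-C6 is drawn the same way. That settles the drawing.

I still need two things: a height for the barrier and a place for the transition state. I fix my terms now. The setting, unless another is named: electronic energy, B3LYP-D3(BJ)/def2-SVP, the gas phase, with a barrier measured from the complex of the two partners. By bond order is meant the Wiberg bond order in the IAO basis, by charge the IAO charge.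

I look at C2-N7 and S8-C6 now. Once 24% of the stretch of the path in which the bonds change lies behind, the electronic energy at B3LYP-D3(BJ)/def2-SVP in the gas phase has come to 12.8 kcal/mol above the complex of the two partners; C2-N7 measures 2.12 Å (bond order 0.23), S8-C6 measures 2.77 Å (0.19).

Where does the transition state lie? The transition state lies at 27% of the stretch of the path in which the bonds change. The path runs in one stage.

How high is the barrier? The calculation gives a barrier that comes to 12.8 kcal/mol above the complex of the two partners, in electronic energy at B3LYP-D3(BJ)/def2-SVP in the gas phase. Right beside it I put a barrier that comes to 15.7 kcal/mol above the complex of the two partners, in electronic energy at ωB97M-V/def2-TZVP//B3LYP-D3(BJ)/def2-SVP in the gas phase.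

Is the transition state early or late? Early or late is judged here by the bond orders: on average the two forming bonds have come 21% of their way at the transition state (early under 40%, late over 60%), which makes it early; the place on the way, in per cent of the stretch, is a second measure.

I move on along the path. I look at C2-N7 again, and at S8-C6, the two bonds of the new ring. Once 99% of the stretch of the path in which the bonds change lies behind, the electronic energy at B3LYP-D3(BJ)/def2-SVP in the gas phase has come to 37.1 kcal/mol below the complex of the two partners; C2-N7 measures 1.39 Å (bond order 1.20), S8-C6 measures 1.90 Å (1.00). From the point at 99% of that stretch the energy has 8.9 kcal/mol yet to fall to the minimum at the product end of the path. The step carries a reaction energy of -46.0 kcal/mol between the minima at the two ends of the path, in electronic energy at B3LYP-D3(BJ)/def2-SVP in the gas phase.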